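`C[N@+:7](c1c(F)c(F)c(F)c(F)c1F)([CH2:9][C:6]#[CH:1])[O-:3]>>C[N:7](c1c(F)c(F)c(F)c(F)c1F)[O:3][CH:1]=[C:6]=[CH2:9]`

`C[N@@+:7](c1ccccc1)([CH2:9][C:6]#[CH:1])[O-:3]>>C[N:7](c1ccccc1)[O:3][CH:1]=[C:6]=[CH2:9]`

Each of the two reactions drawn here, read from left to right, is a [2,3] shift of propargylamine N-oxides to O-allenyl hydroxylamines.

What stays the same in the pentafluorophenyl member and the phenyl member is the working part of the molecule. Each reactant has a nitrogen, N7, carrying four groups: a methyl group, an aryl ring, the oxygen O3 and a three-carbon propargyl chain. N7 bears the positive charge and O3 the negative one. The chain runs from the methylene carbon C9 on N7 to C6, which is triple-bonded to the end carbon C1, and C1 carries a hydrogen. In both reactions C1-O3 forms and C9-N7 breaks, so the chain leaves nitrogen and ends up on oxygen, attached through its other end. In the same step C1-C6, a triple bond in the reactant, drops to a double bond, and C6-C9 rises to a double bond. O3 stays on N7 throughout.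

The one change between the two members is the ring on N7. In the pentafluorophenyl member it has fluorine on all five free ring positions; in the phenyl member it has hydrogen there. This ring sits directly on N7, one end of the bond that breaks, and stays there in the product. The products are neutral: N7 holds the methyl group, the ring and O3, and O3 holds an allene unit running through C1, C6 and C9, with a methylene end at C9.

For either member a barrier is the height above the reactant at its lowest located minimum; no lower barrier is named where the two lie within 1.0 kcal/mol; the numbers compared are electronic energies in the gas phase; each structure is the one optimised at B3LYP-D3(BJ)/def2-SVP, whatever the level of its energy.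

At B3LYP-D3(BJ)/def2-SVP the barrier is 11.6 kcal/mol for the pentafluorophenyl member and 12.6 kcal/mol for the phenyl member; with 1.0 kcal/mol between the two, the barriers are too close to call.

The pentafluorophenyl member comes to a barrier of 20.9 kcal/mol at ωB97M-V/def2-TZVP, the phenyl member to one of 22.6 kcal/mol: the two lie 1.7 kcal/mol apart, and the pentafluorophenyl member has the lower barrier.

Between B3LYP-D3(BJ)/def2-SVP and ωB97M-V/def2-TZVP the two barriers move by +9.3 kcal/mol (the pentafluorophenyl member) and +10.0 kcal/mol (the phenyl member); taken as the phenyl member's barrier less the pentafluorophenyl member's, the gap is +1.0 kcal/mol at B3LYP-D3(BJ)/def2-SVP and +1.7 kcal/mol at ωB97M-V/def2-TZVP, a move of 0.7 kcal/mol.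

For the 46 pairs counted in this class, which 36 reactions make up, a single barrier moves by a median of 9.9 kcal/mol, the gap of a pair by a median of 0.4 kcal/mol, signs left aside; eight of ten gaps stay within 0.8 kcal/mol; taken over the 18 pairs whose gap is called at B3LYP-D3(BJ)/def2-SVP: the same order at ωB97M-V/def2-TZVP in 15, the other order in none, too close to call in 3; this pair is among those counted.

If a further pair of this class is in question, the gap at ωB97M-V/def2-TZVP is estimated as the gap at B3LYP-D3(BJ)/def2-SVP, plus or minus 0.8 kcal/mol in eight cases of ten; a single barrier is another matter: its median move, 9.9 kcal/mol, is at least twice the gap's, 0.4 kcal/mol; how true either level is lies outside these numbers.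

Worked on this pair: a move of 0.7 kcal/mol, within the allowance of 0.8 kcal/mol; at B3LYP-D3(BJ)/def2-SVP the two are too close to call; at ωB97M-V/def2-TZVP the pentafluorophenyl member has the lower barrier.

How often such an estimate holds was counted on some computed cases of the class; for further cases it may hold less often.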